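In `[CH:7]#[N+:3][N-:9]c1ccccc1` a phenyl group sits on N9, which carries a formal negative charge; N9 is singly bonded to N3, which carries a formal positive charge, and N3 is triply bonded to C7, whose only substituent is a hydrogen atom. In `[N:6]#[C:5]c1cccc(Cl)c1` the cyano group, with C5 triply bonded to N6, sits on a benzene ring that has a chlorine atom meta to it; C5 is bonded to that ring, and N6 is the terminal atom with no substituent. The reaction as drawn is `c1ccc([N-:9][N+:3]#[CH:7])cc1.Clc1cccc([C:5]#[N:6])c1>>Clc1cccc(-[c:5]2[n:9](-c3ccccc3)[n:3][cH:7][n:6]2)c1`. The step drawn here, read from left to right, is a 1,3-dipolar cycloaddition of a nitrile imine to a cyano group.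

N9, N3 and C7 make up a chain of three atoms, with N3 in the middle, and the two ends of this chain are the atoms that bond to the cyano group. Two bonds form: C7-N6 joins the carbon end of the chain to the cyano nitrogen, and N9-C5 joins the nitrogen end to the cyano carbon. N3 takes no new bond. The product is a triazole, a ring of five atoms containing three nitrogen atoms, and it carries no formal charges. In this ring, C5 bears the chlorophenyl group, N9 bears the phenyl group and C7 bears its hydrogen atom, while N3 and N6 bear no substituent. C7-N3 and N6-C5, each drawn triple in the reactants, are drawn as the two double bonds of the ring.

Both barriers start from the separated molecules; B3LYP-D3(BJ)/def2-SVP is the level of geometries, harmonic frequencies and energies alike; the gases are ideal, 1 atm each, 298.15 K; in this class two molecules meet at the saddle point. A free energy of activation holds more than the electronic barrier: the changes in zero-point energy and thermal enthalpy, and the entropy change times minus the temperature. This step's barrier is 3.1 kcal/mol in electronic energy and 16.3 kcal/mol in free energy: a correction of +13.2 kcal/mol. At the saddle point the two partners travel and tumble as one body; the free motion that is lost shows in the entropy term, +12.7 kcal/mol by itself. In the 48 steps counted for this class the median correction is +13.2 kcal/mol, four in five from +12.2 kcal/mol to +14.4 kcal/mol; this step's correction lies inside that range. The rule to carry over: electronic barrier plus 13.2 kcal/mol gives the barrier in free energy, within 1.2 kcal/mol for at least four in five counted steps. 3.1 kcal/mol plus 13.2 kcal/mol makes 16.3 kcal/mol; computed: 16.3 kcal/mol; the gap, 0.0 kcal/mol, lies inside the margin.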